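The question is which bonds change in the step `O=[S@@:1]1[CH2:6][C:9](c2cccc(F)c2)=[CH:2][CH2:5][O:3]1>>O=[S:1]=[O:3].Fc1cccc([C:9](=[CH2:6])[CH:2]=[CH2:5])c1`, and what barrier that step carries. In the reactant `O=[S@@:1]1[CH2:6][C:9](c2cccc(F)c2)=[CH:2][CH2:5][O:3]1`, sulfur S1 carries an exocyclic oxygen through a double bond and has two ring neighbours, the methylene carbon C6 and the ring oxygen O3. C6 stands next to C9, which bears the meta-fluorophenyl group and no hydrogen. C9 is joined to C2 by the one carbon-carbon double bond of the ring, and C2 bears a single hydrogen. C5 is a second methylene carbon, set between C2 and O3. The ring runs S1, C6, C9, C2, C5, O3 and back to S1, six atoms as drawn, and S1 is a stereocentre.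

As drawn, from left to right, this step is a retro-hetero-Diels-Alder loss of sulfur dioxide from a sultine to a diene.

Two bonds break: C6-S1, which ties the sulfur to the methylene carbon next to C9, and C5-O3, which ties the ring oxygen to the other methylene carbon. O3-S1 rises to a double bond beside the exocyclic sulfur-oxygen double bond, and the sulfur with its two oxygens departs as `O=S=O`, which has no stereocentre. In the carbon chain, C6-C9 rises to a double bond, C2-C5 rises to a double bond, and C9-C2 drops to a single bond. The new diene `[CH2:5]=[CH:2][C:9](=[CH2:6])c1cccc(F)c1` ends in two methylene termini, C6 and C5; the meta-fluorophenyl group stays on its internal carbon C9, and C2 keeps its single hydrogen. No hydrogen changes place, and the aryl ring and its fluorine take no part in the bond changes.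

On geometries from B3LYP-D3(BJ)/def2-SVP throughout: electronic energies in the gas phase, with barriers from the reactant at its lowest located minimum. This step's barrier reads 19.1 kcal/mol at B3LYP-D3(BJ)/def2-SVP and 23.3 kcal/mol at ωB97M-V/def2-TZVP, a move by +4.2 kcal/mol. Its class, 96 steps computed alike, has a median of +5.0 kcal/mol for that change, with eight of ten from +3.5 kcal/mol to +7.9 kcal/mol: this step lies inside that span. The barrier at B3LYP-D3(BJ)/def2-SVP with the class's median added came within 2.9 kcal/mol of the barrier at ωB97M-V/def2-TZVP in eight of ten or more of these steps: allow for as much on a next step of the class. This step's own sum, 24.1 kcal/mol, misses its barrier at ωB97M-V/def2-TZVP by 0.8 kcal/mol: within the allowance; with nothing added the two barriers lie 4.2 kcal/mol apart; this step is itself among the 96 steps counted.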